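`CC[C:5]#[N+:3][CH2-:1].CC(C)(C)[C:9]#[CH:8]>>CC[C:5]1=[N:3][CH2:1][CH:8]=[C:9]1C(C)(C)C`
`CC[C:5]#[N+:3][CH2-:1].C[Si](C)(C)[C:9]#[CH:8]>>CC[C:5]1=[N:3][CH2:1][CH:8]=[C:9]1[Si](C)(C)C`
Each of the two reactions drawn here, read from left to right, is a 1,3-dipolar cycloaddition of a nitrile ylide to an alkyne.

The single change lies on C9 of the alkyne: the tert-butyl member carries a tert-butyl group there, joined through its quaternary carbon, and the trimethylsilyl member carries a trimethylsilyl group, joined through silicon. Both members start from the nitrile ylide `[CH2-:1][N+:3]#[C:5]CC`. In this molecule an ethyl group stands on C5, C5 is triply bonded to N3, which bears the positive formal charge, and N3 is singly bonded to the methylene carbon C1, which bears the negative formal charge. The alkyne of each member is terminal, with C8 bearing its hydrogen and C9 bearing the varied group. In both members two bonds form, C5-C9 and C1-C8, and no bond breaks as drawn. The C9-C8 triple bond becomes a double bond, and the carbon-nitrogen triple bond of the ylide also becomes a double bond. The varied group sits directly on a reacting atom: C9 is one end of the new bond C5-C9. The products are `CC[C:5]1=[N:3][CH2:1][CH:8]=[C:9]1C(C)(C)C` and `CC[C:5]1=[N:3][CH2:1][CH:8]=[C:9]1[Si](C)(C)C`. Each is a neutral five-membered ring of one nitrogen and four carbons, with one carbon-nitrogen double bond, one carbon-carbon double bond and one methylene group in the ring. In each product the ethyl group and the varied group stand on the adjacent ring atoms C5 and C9.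

The energies in both media rest on the geometries optimised in the gas phase; every barrier below is an electronic energy at B3LYP-D3(BJ)/def2-SVP; either member's barrier starts from the separated molecules; no lower barrier is named where the two lie within 1.0 kcal/mol. The tert-butyl member comes to a barrier of 6.0 kcal/mol in the gas phase, the trimethylsilyl member to one of 2.4 kcal/mol: the trimethylsilyl member has the lower barrier, by 3.6 kcal/mol. In a conductor-like polarizable continuum model of acetonitrile one finds a barrier of 7.9 kcal/mol for the tert-butyl member and of 4.1 kcal/mol for the trimethylsilyl member: the trimethylsilyl member has the lower barrier, by 3.8 kcal/mol. The tert-butyl member's barrier moves by +1.9 kcal/mol from the gas phase to the conductor-like model of acetonitrile, the trimethylsilyl member's by +1.7 kcal/mol; taken as the trimethylsilyl member's barrier less the tert-butyl member's, the gap is -3.6 kcal/mol in the gas phase and -3.8 kcal/mol in the conductor-like model of acetonitrile, a move of 0.2 kcal/mol. Across 260 counted pairs of 262 reactions in this class, the same change of medium moves a barrier by 1.8 kcal/mol in the median and a pair's gap by 0.4 kcal/mol, sizes without sign; eight of ten gaps move by 0.8 kcal/mol or less; of the 177 pairs whose gap is called in the gas phase, the order in the conductor-like model of acetonitrile is the same in 162, the reverse in none and too close to call in 15; the class's count takes in this pair too. With a further pair of the class in view, carry the gap over from the gas phase to the conductor-like model of acetonitrile unchanged and allow 0.8 kcal/mol, which covers eight cases of ten; a single barrier is another matter: its median move, 1.8 kcal/mol, is at least twice the gap's, 0.4 kcal/mol; the 0.8 kcal/mol comes from the spread of the gaps' moves and says nothing of the error of the continuum model. With 0.2 kcal/mol, the move of this pair's gap lies within the allowance of 0.8 kcal/mol; and the order stands: the lower barrier is the trimethylsilyl member's in the gas phase and in the conductor-like model of acetonitrile.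

How often such an estimate holds was counted on some computed cases of the class; for further cases it may hold less often.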